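`CC(=O)N[c:9]1o[cH:1][cH:4][cH:3]1.O=C[CH:7]=[CH2:5]`

I start with the ring in which the bonds change. At the saddle point the reacting atoms C9, C3, C4, C1, C7 and C5 form a ring of six atoms. Its shape is exo, with the aldehyde partner s-cis.

Now the two molecules. One is `CC(=O)N[c:9]1o[cH:1][cH:4][cH:3]1`, a furan ring that carries the acetamide nitrogen on C9. The other is `O=C[CH:7]=[CH2:5]`, an alkene with an aldehyde group on C7. C5 is its methylene end.

I go through the bonds one by one. C9-C5 forms. C1-C7 forms. That makes two new bonds. C9-C3 drops to a single bond. C4-C1 drops to a single bond. C5-C7 drops to a single bond. C3-C4 rises to a double bond. The ring oxygen stays bonded to both C9 and C1, so in the product it is a bridge. I get `CC(=O)N[C@:9]12O[C@H:1]([CH:4]=[CH:3]1)[C@@H:7](C=O)[CH2:5]2`.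

Good. The step is settled. I need an energy next, and with it a convention: unless something else is named, an energy here is an electronic energy at B3LYP-D3(BJ)/def2-SVP in the gas phase, and a barrier is counted from the separated molecules. The saddle point and the minima on both sides were optimised at B3LYP-D3(BJ)/def2-SVP. Every other level is a single point on those geometries.

What is open? How high is the barrier at the geometry's own level? What does each of the four other levels do to that number? And what does each level give for the reaction energy?

Shifts come before barriers. I take the levels by name. Set against B3LYP-D3(BJ)/def2-SVP, M06-2X/def2-TZVP//B3LYP-D3(BJ)/def2-SVP raises the barrier, counted from the separated molecules, by 4.8 kcal/mol, both in electronic energy in the gas phase. Next level: set against B3LYP-D3(BJ)/def2-SVP, PBE0-D3(BJ)/def2-TZVP//B3LYP-D3(BJ)/def2-SVP moves the barrier, counted from the separated molecules, by 0.0 kcal/mol, which counts as about the same, both in electronic energy in the gas phase. Then one functional with two basis sets. Set against B3LYP-D3(BJ)/def2-SVP, ωB97X-D/6-311+G(d,p)//B3LYP-D3(BJ)/def2-SVP raises the barrier, counted from the separated molecules, by 4.6 kcal/mol, both in electronic energy in the gas phase. Set against B3LYP-D3(BJ)/def2-SVP, ωB97X-D/def2-TZVP//B3LYP-D3(BJ)/def2-SVP raises the barrier, counted from the separated molecules, by 6.4 kcal/mol, both in electronic energy in the gas phase.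

Now the barriers themselves, in the same order. I put them side by side: with the saddle point and the minima on both sides kept as optimised at B3LYP-D3(BJ)/def2-SVP, the barrier in electronic energy above the separated molecules in the gas phase comes to 15.5 kcal/mol at B3LYP-D3(BJ)/def2-SVP, 20.3 kcal/mol at M06-2X/def2-TZVP, 15.6 kcal/mol at PBE0-D3(BJ)/def2-TZVP, 20.2 kcal/mol at ωB97X-D/6-311+G(d,p) and 21.9 kcal/mol at ωB97X-D/def2-TZVP.

The reaction energies remain, again level by level. The geometry's own level has a reaction energy in electronic energy between the separate, relaxed molecules of the two sides at B3LYP-D3(BJ)/def2-SVP in the gas phase that comes to -8.1 kcal/mol. After it I note a reaction energy in electronic energy between the separate, relaxed molecules of the two sides at M06-2X/def2-TZVP//B3LYP-D3(BJ)/def2-SVP in the gas phase that comes to -9.9 kcal/mol. Third in my order stands a reaction energy in electronic energy between the separate, relaxed molecules of the two sides at PBE0-D3(BJ)/def2-TZVP//B3LYP-D3(BJ)/def2-SVP in the gas phase that comes to -13.9 kcal/mol. The fourth entry is a reaction energy in electronic energy between the separate, relaxed molecules of the two sides at ωB97X-D/6-311+G(d,p)//B3LYP-D3(BJ)/def2-SVP in the gas phase that comes to -13.1 kcal/mol. I close the row with a reaction energy in electronic energy between the separate, relaxed molecules of the two sides at ωB97X-D/def2-TZVP//B3LYP-D3(BJ)/def2-SVP in the gas phase that comes to -10.7 kcal/mol.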